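`C/[N+:5]([CH2-:9])=[CH:4]\C#N.FC(F)(F)[CH:7]=[CH2:2]`

A cyano group sits on C4, a methyl group on N5 and a trifluoromethyl group on C7 in the reaction as drawn, `C/[N+:5]([CH2-:9])=[CH:4]\C#N.FC(F)(F)[CH:7]=[CH2:2]>>C[N:5]1[CH2:9][C@@H:7](C(F)(F)F)[CH2:2][C@@H:4]1C#N`. The step drawn here, read from left to right, is a 1,3-dipolar cycloaddition of an azomethine ylide to an alkene.

The ylide has a core of three atoms: C9, N5 and C4. C9 is a methylene end, drawn with a formal negative charge and bonded to N5. N5 is drawn with a formal positive charge and carries the methyl group, and a double bond joins it to C4. C4 carries one hydrogen beside the cyano group. The cyano carbon and its nitrogen carry no bond change as drawn. The other partner is an alkene with C2 and C7 as its two doubly bonded carbons. C2 is a methylene end with two hydrogens, and C7 carries one hydrogen and the trifluoromethyl group. The drawn labels pair the ends of the two molecules in one way: C4 meets C2, the methylene end of the alkene, and C9 meets C7, the carbon with the trifluoromethyl group. Two bonds form, C4-C2 and C9-C7, and C2-C7 and C4-N5 each drop to a single bond. The product holds a saturated ring of five atoms, closed by these new bonds, with N5 as its one nitrogen, now free of formal charge. In that ring C4 bears the cyano group and C7 the trifluoromethyl group, each a stereocentre with the configuration drawn. The transition state of this step has the exo shape.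

The geometries come from B3LYP-D3(BJ)/def2-SVP; the barriers, electronic energies in the gas phase, count from the complex of the two partners. A complex of the two molecules lies 7.1 kcal/mol below them at B3LYP-D3(BJ)/def2-SVP, and the saddle point 5.5 kcal/mol below them: counted from the separated molecules the barrier would be negative, so the barriers here count from the complex. Keep basis-set superposition in mind: with a double-zeta basis, partners that sit close use each other's basis functions, so the complex and the saddle point both come out a few kcal/mol too low relative to the separated molecules. Between B3LYP-D3(BJ)/def2-SVP and B3LYP-D3(BJ)/def2-TZVP this step's barrier moves by +1.3 kcal/mol: from 1.6 kcal/mol to 2.9 kcal/mol. For that change the class's median is +1.4 kcal/mol over 308 steps computed alike; eight of ten lie between +0.8 kcal/mol and +1.9 kcal/mol; this step lies inside that span. Add the class's median to a barrier at B3LYP-D3(BJ)/def2-SVP: in eight of ten or more of these steps the sum lay within 0.6 kcal/mol of the barrier at B3LYP-D3(BJ)/def2-TZVP; on a next step of the class allow for as much. This step's own sum, 3.0 kcal/mol, misses its barrier at B3LYP-D3(BJ)/def2-TZVP by 0.1 kcal/mol: within the allowance; with nothing added the two barriers lie 1.3 kcal/mol apart; this step is itself among the 308 steps counted.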